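The reactant `C=[C:8](/[N:2]=[O+:9]\[CH2-:7])[CH3:1]` carries two groups on C8 besides the nitrogen N2: a terminal methylene group, joined to C8 by a double bond, and the methyl group C1. N2 is drawn with a double bond to O9, which bears a formal positive charge, and O9 holds the methylene carbon C7, which bears the formal negative charge. The chain C1, C8, N2, O9, C7 therefore links the methyl carbon to the charged methylene carbon through three atoms.

In the product `C=[C:8]=[N:2][O:9][CH2:7][CH3:1]` the methyl group sits on C7 and makes an ethyl group on oxygen. C7-C1 forms and C1-C8 breaks. C8 keeps its methylene group and is now drawn with a double bond to N2 as well, so N2-C8 rises to a double bond, while N2-O9 drops to a single bond. The formal charges on O9 and C7 are gone. The methyl carbon is handed from one end of the chain to the other, and at the transition state the reacting atoms form a ring of five atoms.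

Several things are open. Does the methyl group leave C8 and reach C7 in one stage or in two? Where on the way does the transition state lie? How high is the climb? And how do the two bonds at C1 stand relative to each other at the top?

Two conventions come ahead of the numbers. For all that follows, charges are IAO charges and bond orders are Wiberg bond orders in the IAO basis. Further, the level is B3LYP-D3(BJ)/def2-SVP in the gas phase and the energies are given in electronic energy, unless something else is named; a barrier is counted from the minimum at the reactant end of the path.

The number of stages is settled at once: the path runs in one stage.

Now the walk begins at the reactant end. The thing to look at is C1 and its two distances, one to the carbon that holds it and one to the carbon that will receive it. In the calculation, at 23% of the stretch of the path in which the bonds change the electronic energy at B3LYP-D3(BJ)/def2-SVP in the gas phase is 24.1 kcal/mol above the minimum at the reactant end of the path, with C7-C1 at 2.17 Å (bond order 0.21), C1-C8 at 1.69 Å (0.84).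

Where is the top? Along the computed path, the transition state comes at 47% of the stretch of the path in which the bonds change. In terms of the bonds themselves, judged by how far the bond changes have come, the transition state is central.

How do the two bonds at the methyl carbon compare there? By their bond orders, at the transition state, C7-C1 and C1-C8 are about equally far along.

How high is that top? The path itself has a barrier in electronic energy above the minimum at the reactant end of the path at B3LYP-D3(BJ)/def2-SVP in the gas phase that comes to 33.3 kcal/mol. Single-point energies on the same geometries yield a barrier in electronic energy above the minimum at the reactant end of the path at ωB97M-V/def2-TZVP//B3LYP-D3(BJ)/def2-SVP in the gas phase that comes to 29.3 kcal/mol.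

What remains is the far side of the saddle point. Again the methyl carbon is the atom to watch, with its contact to C7 on one side and to C8 on the other, and the energy next to them. On the product side, at 77% of the stretch of the path in which the bonds change the electronic energy at B3LYP-D3(BJ)/def2-SVP in the gas phase is 16.5 kcal/mol above the minimum at the reactant end of the path, with C7-C1 at 1.78 Å (bond order 0.87), C1-C8 at 2.12 Å (0.17).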